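The bonds to be made and broken can be read off the labels in `[CH3:6][OH:5].C1COC(C[CH:4]=[O:2])O1>>[CH2:6]=[O:5].C1COC(C[CH2:4][OH:2])O1`. As drawn, from left to right, this step is an uncatalysed transfer of two hydrogens from an alcohol to a carbonyl group. Two bonds have to be made, H6-C4 and H5-O2, and two have to be broken, H6-C6 and O5-H5. The alcohol on the left is methanol, `[CH3:6][OH:5]`: C6 carries three hydrogens, H6 among them, and O5 carries H5. The carbonyl partner is an aldehyde, `[O:2]=[CH:4]CC1OCCO1`. Its carbonyl carbon C4 is double-bonded to O2 and carries one hydrogen of its own, and its remaining bond runs to a methylene group. That methylene group is joined to a carbon of a five-membered ring, the ring carbon that stands between the ring's two oxygens. Those two oxygens are not reacting atoms, and no bond of the ring changes. Each molecule offers one pair of reacting atoms: C6 and O5 on the methanol, C4 and O2 on the aldehyde. H6 passes from carbon to carbon, from C6 to C4. H5 passes from oxygen to oxygen, from O5 to O2. No catalyst or third molecule appears in the drawing. C6-O5 rises to a double bond. C4-O2 drops to a single bond. On the right stand formaldehyde, `[CH2:6]=[O:5]`, whose C6 now bears two hydrogens, and the alcohol `[OH:2][CH2:4]CC1OCCO1`, whose C4 now bears two hydrogens and whose O2 bears the former H5, at the end of a two-carbon chain on the unchanged ring. The geometries come from B3LYP-D3(BJ)/def2-SVP; the barriers, electronic energies in the gas phase, count from the separated molecules. 27.8 kcal/mol at M06-2X/def2-TZVP, 29.3 kcal/mol at ωB97M-V/def2-TZVP: this step's barrier moves by +1.5 kcal/mol between the two. Among the 123 steps of its class computed alike the median move is +1.3 kcal/mol; between +1.0 kcal/mol and +1.6 kcal/mol lie eight of ten: this step lies inside that span. A next step of this class computed alike: its barrier at M06-2X/def2-TZVP plus the class's median, give or take 0.3 kcal/mol, is what to expect at ωB97M-V/def2-TZVP: it held in eight of ten or more of these steps. For this step too the sum came within the allowance: 29.1 kcal/mol, 0.2 kcal/mol from its barrier at ωB97M-V/def2-TZVP; without the median added the miss is 1.5 kcal/mol; this step is one of the 123 steps counted.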